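Note the groups at the reacting atoms, reading them off the reaction: `CS[C:9]1=[C:1](C)[C@@H:8]2[C:2](C)=[CH:4][C@H:3]1[C:10](=O)[O:6]2>>CS[c:9]1[cH:3][cH:4][c:2](C)[cH:8][c:1]1C.O=[C:10]=[O:6]`. C3 and C8 are the two bridgeheads of the adduct, and each carries one hydrogen. C3 holds the carbonyl carbon C10; its other neighbours are C9, which bears the methylthio group, and C4, which bears a hydrogen. C8 holds the ring oxygen O6; its other neighbours are C1 and C2, and each of those bears a methyl group. As drawn, from left to right, this step is a retro-Diels-Alder loss of carbon dioxide from the bicyclic adduct of a 2-pyrone and an alkyne.

Three two-atom bridges link C3 and C8. One is C9 and C1, joined by a drawn double bond. Another is C4 and C2, joined by a second drawn double bond. The third is the cyclic ester, C10 and O6, with C10 also carrying the carbonyl oxygen. Two bonds break in the step: C3-C10 breaks at one bridgehead, and C8-O6 breaks at the other. The whole ester bridge leaves as carbon dioxide, `O=[C:10]=[O:6]`. C10 starts with three neighbours, C3, O6 and the carbonyl oxygen, and ends with the two oxygens alone. O6 starts bonded to C8 and C10 and ends bonded to C10 alone, and O6-C10 rises to a double bond.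

The six carbons left behind, C9, C3, C4, C2, C8 and C1, stay as one ring, and that ring is the benzene ring of `CS[c:9]1[cH:3][cH:4][c:2](C)[cH:8][c:1]1C`. C3-C4, C3-C9, C2-C8 and C8-C1 are drawn single in the adduct, and each gains double-bond character on becoming a bond of the benzene ring. C4-C2 and C9-C1 are drawn double in the adduct, and they become bonds of the benzene ring as well. Every group stays where it was: the methylthio group on C9, one methyl group on C1 and the other on C2. C3, C4 and C8 each keep their hydrogen. In the product C1 is a ring neighbour of C9, and C2 stands opposite C9 across the ring.

Counted from the minimum at the reactant end of the path, the energies are electronic, at B3LYP-D3(BJ)/def2-SVP in the gas phase; how far a bond has come is measured by the share made of its change in Wiberg bond order from end to end of the path. 13.7 kcal/mol up to the saddle point, -50.0 kcal/mol from end to end of the path. The saddle point in numbers: C3-C10 1.68 Å (bond order 0.73) and C8-O6 1.94 Å (bond order 0.44). 36%: so far, on the mean, the two breaking bonds have come at the saddle point; over 372 steps of the class, computed alike, the median is 39%, and the middle eight tenths run from 36% to 41%: this step lies at the lower edge of that span, within a point of its end. Halved at the median of their reaction energies, -53.4 kcal/mol, these steps show a median of 39% at the saddle points of the more downhill half and of 39% in the other half: within a point of each other: in this class the two halves do not part; this step is of the less downhill half. Three classes computed alike, in the order of their median reaction energies, each with that median and with the median of how far the bonds have come at its saddle points: this step's own class, 372 steps: -53.4 kcal/mol, 39%; 237 steps of the kind a four-electron ring opening of a 2H-oxete: -27.4 kcal/mol, 49%; 38 steps of the kind a [2,3] rearrangement of an allyl sulfinate to an allyl sulfone: +3.2 kcal/mol, 46%. In 0 of every 100 steps of this step's class the bond that stands in C3-C10's place is further along at the saddle point than the one in C8-O6's, in 83 the other way round; in 17 the two are level or no call can be made; in this step C8-O6 is the further along. On a next step of this step's class allow for 3 points to either side of the class's median: eight of ten or more of its steps lie within that. At the more reliable ωB97M-V/def2-TZVP the median reaction energy for the [2,3] rearrangement of an allyl sulfinate to an allyl sulfone would be about -11 kcal/mol in place of +3.2 kcal/mol, so over half of the steps counted for it are downhill, not uphill.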